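Before any barrier is trusted, what has to happen to the bonds? In `CC[N:7](C)[CH2:9][NH2:5]` the carbon C9 carries the hydrogen H9 and sits between two nitrogens, N7 and N5. C9-H9 breaks, N7-H9 forms, and C9-N7 breaks. The products as drawn are `CC[NH:7]C`, which now holds the former H9 on N7, and `[NH2+:5]=[CH-:9]`, in which C9 stays with N5 and bears a formal negative charge beside the formal positive charge on N5. At the saddle point C9, H9 and N7 form a ring of three atoms, and N5 stands outside that ring.

What must be known before an energy can be read at all? From where it is counted, in which kind of energy, and on which structures. For everything below, barriers are counted from the minimum at the reactant end of the path; unless something else is named they are given in electronic energy, in the gas phase, at B3LYP-D3(BJ)/def2-SVP. The saddle point and the minima on both sides were optimised at B3LYP-D3(BJ)/def2-SVP, and every other level named here is a single point on those structures.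

How high is the barrier at each of these levels? According to the computation, with the saddle point and the minima on both sides kept as optimised at B3LYP-D3(BJ)/def2-SVP, the barrier in electronic energy above the minimum at the reactant end of the path in the gas phase comes to 65.7 kcal/mol at B3LYP-D3(BJ)/def2-SVP, 65.2 kcal/mol at B3LYP/def2-SVP, 73.9 kcal/mol at M06-2X/def2-TZVP and 72.6 kcal/mol at ωB97M-V/def2-TZVP.

And how do the two ends of the path stand to each other? At the geometry's own level the calculation finds a reaction energy in electronic energy between the minima at the two ends of the path at B3LYP-D3(BJ)/def2-SVP in the gas phase that comes to 52.3 kcal/mol. With the dispersion term left out it is a reaction energy in electronic energy between the minima at the two ends of the path at B3LYP/def2-SVP//B3LYP-D3(BJ)/def2-SVP in the gas phase that comes to 51.0 kcal/mol. Then comes a reaction energy in electronic energy between the minima at the two ends of the path at M06-2X/def2-TZVP//B3LYP-D3(BJ)/def2-SVP in the gas phase that comes to 53.8 kcal/mol. The fourth level yields a reaction energy in electronic energy between the minima at the two ends of the path at ωB97M-V/def2-TZVP//B3LYP-D3(BJ)/def2-SVP in the gas phase that comes to 51.8 kcal/mol.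

What does the dispersion term do to the barrier? Here, at B3LYP-D3(BJ)/def2-SVP, in electronic energy, the D3(BJ) dispersion term moves the barrier, counted from the minimum at the reactant end of the path, by 0.5 kcal/mol, which counts as about the same.

Which way, and by how much, does each remaining level differ from the geometry's own? For the one, in electronic energy in the gas phase, the change from B3LYP-D3(BJ)/def2-SVP to M06-2X/def2-TZVP//B3LYP-D3(BJ)/def2-SVP raises the barrier, counted from the minimum at the reactant end of the path, by 8.3 kcal/mol. For the other, in electronic energy in the gas phase, the change from B3LYP-D3(BJ)/def2-SVP to ωB97M-V/def2-TZVP//B3LYP-D3(BJ)/def2-SVP raises the barrier, counted from the minimum at the reactant end of the path, by 7.0 kcal/mol.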